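How high is the barrier for `Fc1ccc([N:9]=[N+:7]=[N-:6])cc1.C[Se][CH:3]=[CH2:5]>>C[Se][C@@H:3]1[N:9](c2ccc(F)cc2)[N:7]=[N:6][CH2:5]1`, and what does its transition state look like?

On seeing the structures, the forecaster reasoned that the methylseleno group would push electron density into the double bond and toward C5, and that the double bond would act as the nucleophile.

The step drawn here, read from left to right, is a 1,3-dipolar cycloaddition of an azide to an alkene.

Partner A is `[N-:6]=[N+:7]=[N:9]c1ccc(F)cc1`, which bears N6, N7 and N9, and partner B is `[CH2:5]=[CH:3][Se]C`, which bears C3 and C5.

Let us read the drawing slowly, because everything else hangs on it. In partner B the selenium, with its methyl group, stands on C3, and C5 is the methylene end of the double bond. In partner A the fluorinated ring stands on N9, N7 is the middle atom of the chain with a formal positive charge, and N6 is the outer atom with a formal negative charge. Two bonds form, N9-C3 and N6-C5. A five-membered ring closes through C3, N9, N7, N6 and C5. C3-C5 drops to a single bond, and N9-N7 drops to a single bond.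

With the atoms named, we can follow the forecaster's line of thought further. The forecaster reasoned that N6 should be the most electrophilic site of the azide. It concluded that the contact between N6 and C5 should lead. It argued that N9-C3 should lag, because N9 would be the less electrophilic end and C3 would have its electrons tied up in donation from selenium. It expected N6-C5 to be clearly shorter than N9-C3 at the transition state, and it expected N9-C3 to be still quite long there.

Then came the question of cost. The forecaster argued that the azide would have to bend from linear, and that the alkene carbons would have to pyramidalize before much bonding energy came back. It reasoned that a bimolecular step should pay a further price in entropy. It judged that the selenium and the fluoroaryl group would ease the electronic barrier somewhat. The forecaster concluded with a figure for the free-energy barrier.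

Last came the look of the transition state. The forecaster pictured both forming bonds as still long at that point. It judged the distortion to be partial there. It concluded that the exergonicity of forming the ring should place the transition state central and not early, but this reasoning is mistaken, since by the Hammond postulate exergonicity favours an earlier transition state.

Now let us open the calculation, and begin with the geometry of the saddle point. Take the contact between the outer nitrogen and the methylene carbon. The optimised structure has an N6-C5 distance of 2.04 Å at the transition state. The forecast of 2.12 Å for N6-C5 is 0.08 Å longer than the calculated value and counts as a hit.

Now look at the other end of the azide, where the ring-bearing nitrogen meets the selenium-bearing carbon. Here the calculation places an N9-C3 distance of 2.26 Å. As for this contact, the forecast of 2.32 Å for N9-C3 is 0.06 Å longer than the calculated value and counts as a hit.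

To give those distances a scale, the closed ring has an N6-C5 distance of 1.48 Å at the product end of the path and an N9-C3 distance of 1.45 Å.

Next comes the energy. What follows is free energy (harmonic, 1 atm) at ωB97M-V/def2-TZVP on geometries from B3LYP-D3(BJ)/def2-SVP in the gas phase, with each barrier counted from the separated molecules, wherever nothing else is named. The whole step, from the two molecules to the ring, comes to a -14.2 kcal/mol reaction energy in free energy (harmonic, 1 atm) between the separate, relaxed molecules of the two sides at ωB97M-V/def2-TZVP//B3LYP-D3(BJ)/def2-SVP in the gas phase.

Now the saddle point itself, one partner at a time. Partner A asks for 23.4 kcal/mol of electronic energy to distort partner A into its transition-state shape at B3LYP-D3(BJ)/def2-SVP in the gas phase. Partner B asks for 7.3 kcal/mol of electronic energy to distort partner B into its transition-state shape at B3LYP-D3(BJ)/def2-SVP in the gas phase. Brought together, the two show an electronic interaction energy of -18.0 kcal/mol between the two distorted partners at the transition state at B3LYP-D3(BJ)/def2-SVP in the gas phase. On that footing the step has a barrier of 12.8 kcal/mol in electronic energy above the separated molecules at B3LYP-D3(BJ)/def2-SVP in the gas phase.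

The question you asked concerns the climb in free energy, so let us look at that next. With the saddle point and the minima on both sides kept as optimised at B3LYP-D3(BJ)/def2-SVP, the barrier in free energy (harmonic, 1 atm) above the separated molecules in the gas phase comes to 25.6 kcal/mol at B3LYP-D3(BJ)/def2-SVP, 23.5 kcal/mol at B3LYP-D3(BJ)/6-31G(d), 30.0 kcal/mol at M06-2X/6-31G(d), 25.9 kcal/mol at PBE0-D3(BJ)/def2-SVP and 32.6 kcal/mol at ωB97M-V/def2-TZVP. The blind forecast of 28.0 kcal/mol for the barrier in free energy (harmonic, 1 atm) above the separated molecules at ωB97M-V/def2-TZVP//B3LYP-D3(BJ)/def2-SVP in the gas phase lies 4.6 kcal/mol under the calculated value.

One part of your question remains, the look of the transition state. By bond order is meant the Wiberg bond order in the IAO basis, by charge the IAO charge, at B3LYP-D3(BJ)/def2-SVP. The two new contacts carry an N6-C5 bond order of 0.43 at the transition state and an N9-C3 bond order of 0.27. N6-C5 has covered 42% of the way to its product bond order, and N9-C3 has covered 27% of the way to its product bond order. On average the two forming bonds stand at 35% of their change in bond order. On the position of this saddle point along the path, the blind forecast that the transition state would be central does not hold: the transition state is early.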